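`C[B:1](C)[C@H:2]1[CH:7]=[CH:8][CH:9]=[C:6]1c1cccc(C#N)c1>>C[B:1](C)[C@@H:7]1[CH:2]=[C:6](c2cccc(C#N)c2)[CH:9]=[CH:8]1`

`C[B:1](C)[C@H:2]1[CH:7]=[CH:8][CH:9]=[C:6]1C1CC1>>C[B:1](C)[C@@H:7]1[CH:2]=[C:6](C2CC2)[CH:9]=[CH:8]1`

Taken from left to right as drawn, the one reaction is a [1,5]-sigmatropic shift of a boryl group around a cyclopentadiene ring and so is the other.

The single change between the two structures is the group on C6: a 3-cyanophenyl group in the 3-cyanophenyl member and a cyclopropyl group in the cyclopropyl member. The 3-cyanophenyl group is a phenyl ring carrying a cyano group meta to the ring carbon attached to C6; the cyclopropyl group is joined to C6 through one of its ring carbons. On the left-hand side of each reaction stands a cyclopentadiene with a dimethylboryl group on C2, the saturated ring carbon, which also carries a hydrogen and is bonded to C6 and C7. On the right-hand side stands an isomer with the dimethylboryl group on C7, which is there the saturated ring carbon, bonded to C2 and C8. Between the two sides, B1-C7 forms and B1-C2 breaks. C2-C6 rises to a double bond and C8-C9 rises to a double bond; C7-C8 drops to a single bond and C9-C6 drops to a single bond. The changed group sits on C6 on each side, and C6 is itself an atom of C2-C6 and C9-C6. On the left-hand side C6 is bonded to the carbon that carries boron, which places the group next to that carbon. On the right-hand side C2 stands between C6 and the carbon that carries boron, which places the group further off from it.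

The structures of reactants and products were optimised once, at B3LYP-D3(BJ)/def2-SVP, and both levels use them; lower means further towards the negative; at 1.0 kcal/mol or less apart, two reaction energies are too close to call; only the level changes; the reaction energies stay electronic and in the gas phase; for both members the reaction energy is taken between the reactant and the product, each at its lowest located minimum, right-hand side less left-hand side.

At B3LYP-D3(BJ)/def2-SVP the reaction energy of the 3-cyanophenyl member is 2.6 kcal/mol and that of the cyclopropyl member 1.1 kcal/mol, so that the cyclopropyl member lies 1.5 kcal/mol lower.

The reaction energies at ωB97M-V/def2-TZVP are 1.7 kcal/mol (the 3-cyanophenyl member) and 0.7 kcal/mol (the cyclopropyl member): too close to call, the difference being 1.0 kcal/mol.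

The difference, the cyclopropyl member's reaction energy less the 3-cyanophenyl member's, is itself a reaction energy: that of a formal exchange, the cyclopropyl member's reaction run forwards and the 3-cyanophenyl member's run backwards.

The shifts from B3LYP-D3(BJ)/def2-SVP to ωB97M-V/def2-TZVP are -0.9 kcal/mol (the 3-cyanophenyl member) and -0.4 kcal/mol (the cyclopropyl member); the difference was -1.5 kcal/mol and becomes -1.0 kcal/mol: a change of 0.5 kcal/mol.

In this class, where 71 pairs of 53 reactions are counted, the median sizes are 0.9 kcal/mol for the shift of a reaction energy and 0.6 kcal/mol for the change of a difference; in eight pairs out of ten the change stays at 1.0 kcal/mol or less; of 49 pairs with a lower member at B3LYP-D3(BJ)/def2-SVP, that member is still the lower at ωB97M-V/def2-TZVP in 31, the other one in none, and the call is too close in 18; this pair was itself counted.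

Looking ahead to the next pair of this class, no correction is applied: the difference at B3LYP-D3(BJ)/def2-SVP is taken over at ωB97M-V/def2-TZVP, and eight times out of ten that misses by 1.0 kcal/mol or less; in 31 of the 49 ranked pairs the lower member stays the same; the 0.6 kcal/mol of a difference compares with 0.9 kcal/mol for a reaction energy on its own: larger, though not double; agreement between the two settings is counted; the accuracy of either level is a separate matter.

Held against that rule, this pair's difference changes by 0.5 kcal/mol, within the rule's 1.0 kcal/mol; the cyclopropyl member lies lower at B3LYP-D3(BJ)/def2-SVP, while at ωB97M-V/def2-TZVP no lower member can be named.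

How often such an estimate holds was counted on some computed cases of the class; for further cases it may hold less often.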